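`CCC(=O)[C:5]1=[CH:6][CH2:8][C:9](=O)[O:2][C@H:4]1C`

Student: How does this six-membered ring give up carbon dioxide, and how high is the climb?

Tutor: Begin with the groups on the reacting atoms. C5 carries the propanoyl group and is double-bonded to C6. C4 carries a methyl group and the ring oxygen O2. O2 is joined to the carbonyl carbon C9, C9 is joined to the methylene carbon C8, and C8 is joined back to C6. The step as drawn is `CCC(=O)[C:5]1=[CH:6][CH2:8][C:9](=O)[O:2][C@H:4]1C>>CCC(=O)/[C:5]([CH:6]=[CH2:8])=[CH:4]/C.O=[C:9]=[O:2]`. The step drawn here, read from left to right, is a retro-hetero-Diels-Alder loss of carbon dioxide from a 3,6-dihydro-2-pyranone to a diene. Reading the two sides against each other, C8-C9 and C4-O2 break, C8-C6, C5-C4 and O2-C9 each rise to a double bond, and C6-C5 drops to a single bond.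

Let us first follow what a blind forecast would make of these structures. The forecaster reasoned that electrons would cycle through a closed loop, and it expected one pericyclic transition state with no intermediate. The forecaster judged the two breaking bonds to be unequal. Stretching C4-O2 should put partial positive character on C4 and delocalise it into the ring double bond, while O2 should carry the negative end. The cleavage of C8-C9 should have no such polar relief, so the forecaster expected C4-O2 to stretch ahead of C8-C9. The forecaster thought the exchange of the ring for carbon dioxide and a conjugated diene close to thermoneutral, so the transition state should be central. The forecaster reasoned that loss of carbon dioxide from such a ring would need strong heating, and that the propanoyl group on C5 would keep the barrier up.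

Now the calculation. Barriers are counted from the minimum at the reactant end of the path; unless something else is named they are given in electronic energy, in the gas phase, at B3LYP-D3(BJ)/def2-SVP. By bond order is meant the Wiberg bond order in the IAO basis, by charge the IAO charge.

Look at C8-C9 and C4-O2. 49% into the stretch of the path in which the bonds change, the electronic energy at B3LYP-D3(BJ)/def2-SVP in the gas phase stands at 42.4 kcal/mol above the minimum at the reactant end of the path; C8-C9 is 1.78 Å long (bond order 0.63), C4-O2 is 2.12 Å long (0.36).

Where does the transition state lie? The transition state comes at 56% of the stretch of the path in which the bonds change. The blind forecast that the transition state would be central holds: judged by how far the bond changes have come, the transition state is central.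

How high does the path climb there? The calculation gives a 43.4 kcal/mol barrier in electronic energy above the minimum at the reactant end of the path at B3LYP-D3(BJ)/def2-SVP in the gas phase. Beside it stands a 49.4 kcal/mol barrier in electronic energy above the minimum at the reactant end of the path at ωB97M-V/def2-TZVP//B3LYP-D3(BJ)/def2-SVP in the gas phase. The blind forecast of 37.0 kcal/mol for the barrier in electronic energy above the minimum at the reactant end of the path at B3LYP-D3(BJ)/def2-SVP in the gas phase came out 6.4 kcal/mol too low.

Do the two bonds change together or one after the other? The blind forecast that C4-O2 would change before C8-C9 along the path holds: along the path C8-C9 lags behind C4-O2. In figures, C4-O2 reaches half of its change at 42% of the stretch of the path in which the bonds change, while C8-C9 reaches half of its change at 58% of that stretch.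

How many stages does the path have? The blind forecast that the path would run in one stage holds: the path has a single stage.

Now C8-C9 and C4-O2 once more. 100% into the stretch of the path in which the bonds change, the electronic energy at B3LYP-D3(BJ)/def2-SVP in the gas phase stands at 23.2 kcal/mol above the minimum at the reactant end of the path; C8-C9 is 2.40 Å long (bond order 0.07), C4-O2 is 2.46 Å long (0.02).

At 100% of that stretch the path is not yet at its end: the energy there lies 21.4 kcal/mol above the minimum at the product end of the path. The whole step has a reaction energy of 1.8 kcal/mol in electronic energy between the minima at the two ends of the path at B3LYP-D3(BJ)/def2-SVP in the gas phase.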